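`CC/[CH:8]=[N+:9](\C)[CH2-:2].CC[C:5]#[C:7]C`

The ring to keep in mind has five atoms: C8, N9, C2, C7 and C5. The reaction as drawn: `CC/[CH:8]=[N+:9](\C)[CH2-:2].CC[C:5]#[C:7]C>>CC[C@H:8]1[N:9](C)[CH2:2][C:7](C)=[C:5]1CC`

The step drawn here, read from left to right, is a 1,3-dipolar cycloaddition of an azomethine ylide to an alkyne.

Left-hand partner: the chain C8, N9, C2 carries the formal charges. N9 is positive, holds a methyl group and has a double bond to C8. C2 is a negative methylene end, singly bonded to N9. C8 holds one hydrogen and an ethyl group. Right-hand partner: C5 and C7 are the two carbons of the triple bond, with an ethyl group on C5 and a methyl group on C7.

Now the right-hand side of the drawing. Two bonds form, C8-C5 and C2-C7, and these close a ring. Going round that ring: C8 to N9, N9 to C2, C2 to C7, C7 to C5, C5 back to C8. C8-N9 drops to a single bond, and N9 is a neutral amine nitrogen that still holds its methyl group. C5-C7 is drawn as a double bond here, and C5 keeps its ethyl group while C7 keeps its methyl group. C8 is now a stereocentre bearing its hydrogen and ethyl group. The formal charges are gone from the drawn product. The drawing gives the connections; it leaves open where the top of the path lies and how high it stands.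

The setting, unless another is named: electronic energy, B3LYP-D3(BJ)/def2-SVP, the gas phase, with a barrier measured from the complex of the two partners. By bond order is meant the Wiberg bond order in the IAO basis, by charge the IAO charge.

The pairs to watch are C8 with C5 and C2 with C7. 2% into the stretch of the path in which the bonds change, the electronic energy at B3LYP-D3(BJ)/def2-SVP in the gas phase stands at 2.3 kcal/mol above the complex of the two partners; C8-C5 is 2.86 Å long (bond order 0.05), C2-C7 is 2.88 Å long (0.06).

Where does the transition state lie? The transition state lies at 29% of the stretch of the path in which the bonds change.

How high is the barrier there? The calculation gives a 4.2 kcal/mol barrier in electronic energy above the complex of the two partners at B3LYP-D3(BJ)/def2-SVP in the gas phase. Beside it stands a 5.1 kcal/mol barrier in electronic energy above the complex of the two partners at ωB97M-V/def2-TZVP//B3LYP-D3(BJ)/def2-SVP in the gas phase.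

How far have the forming bonds C8-C5 and C2-C7 come at the transition state? At the transition state the two forming bonds stand, on average, at 18% of their change in bond order; under 40% counts as early and over 60% as late, so it is early; the per cent of the stretch measures something else, the place on the way.

Now the atoms C8, C5, C2 and C7 at the transition state: 29% into the stretch of the path in which the bonds change, the electronic energy at B3LYP-D3(BJ)/def2-SVP in the gas phase stands at 4.2 kcal/mol above the complex of the two partners; C8-C5 is 2.57 Å long (bond order 0.17), C2-C7 is 2.52 Å long (0.19). At 29% of that stretch the path is not yet at its end: the energy there lies 77.2 kcal/mol above the minimum at the product end of the path. The calculation gives a reaction energy of -73.0 kcal/mol in electronic energy between the minima at the two ends of the path at B3LYP-D3(BJ)/def2-SVP in the gas phase.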